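Question: for the cycloaddition `COC/[CH:5]=[CH:7]/[CH:2]=[CH2:1].O=C[C:3](Br)=[CH2:9]>>COC[C@@H:5]1[CH:7]=[CH:2][CH2:1][C@@:3](Br)(C=O)[CH2:9]1`, how does the computed barrier differ among the levels of theory applied to one set of optimised structures?

Begin with the groups on the reacting atoms. In the diene `[CH2:1]=[CH:2]/[CH:7]=[CH:5]/COC`, C5 carries a methoxymethyl group, while C1 at the other end of the four-carbon chain is an unsubstituted methylene. C7 and C2, the inner pair, each bear only hydrogen. In the alkene `[CH2:9]=[C:3](Br)C=O`, C3 carries both a bromine atom and the aldehyde group, and C9 is a plain methylene end.

Next, the bonds. C1-C3 forms and C5-C9 forms, so the substituted carbon of the alkene joins the unsubstituted end of the diene. C1-C2, C7-C5 and C3-C9 each drop to a single bond, and C2-C7 rises to a double bond. The product `COC[C@@H:5]1[CH:7]=[CH:2][CH2:1][C@@:3](Br)(C=O)[CH2:9]1` is a cyclohexene in which C3 holds bromine, the aldehyde group and two ring neighbours, and C5 holds the methoxymethyl group.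

At the saddle point the reacting atoms form a ring of six atoms, with the diene s-cis and the approach exo. This saddle point and the minima on both sides were optimised at B3LYP-D3(BJ)/def2-SVP in the gas phase; every other level is a single point on those structures.

Two things are open. Which way, and by how much, is the barrier shifted on going from the geometry's own level to each other level? And what is the barrier itself at each?

An energy needs its convention: barriers are counted from the separated molecules; unless something else is named they are given in electronic energy, in the gas phase, at B3LYP-D3(BJ)/def2-SVP.

The shifts come before the barriers, one family of levels at a time. For the level that shares its functional name with the starting one, in electronic energy in the gas phase, the change from B3LYP-D3(BJ)/def2-SVP to B3LYP/6-31G(d)//B3LYP-D3(BJ)/def2-SVP raises the barrier, counted from the separated molecules, by 10.6 kcal/mol (this shift includes the effect of dropping the dispersion correction). Turning to the second family, with the basis set of the geometry, in electronic energy in the gas phase, the change from B3LYP-D3(BJ)/def2-SVP to PBE0-D3(BJ)/def2-SVP//B3LYP-D3(BJ)/def2-SVP lowers the barrier, counted from the separated molecules, by 1.9 kcal/mol. With the other basis set of that family, in electronic energy in the gas phase, the change from B3LYP-D3(BJ)/def2-SVP to PBE0-D3(BJ)/def2-TZVP//B3LYP-D3(BJ)/def2-SVP raises the barrier, counted from the separated molecules, by 1.6 kcal/mol. For the third family, again with the basis set of the geometry, in electronic energy in the gas phase, the change from B3LYP-D3(BJ)/def2-SVP to ωB97X-D/def2-SVP//B3LYP-D3(BJ)/def2-SVP raises the barrier, counted from the separated molecules, by 4.1 kcal/mol. For its partner, in electronic energy in the gas phase, the change from B3LYP-D3(BJ)/def2-SVP to ωB97X-D/def2-TZVP//B3LYP-D3(BJ)/def2-SVP raises the barrier, counted from the separated molecules, by 8.2 kcal/mol.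

Now the barriers themselves, in the same order of levels: keeping the structures of the saddle point and of the minima on both sides as B3LYP-D3(BJ)/def2-SVP gave them, the barrier in electronic energy above the separated molecules in the gas phase is 7.9 kcal/mol at B3LYP-D3(BJ)/def2-SVP, 18.5 kcal/mol at B3LYP/6-31G(d), 6.0 kcal/mol at PBE0-D3(BJ)/def2-SVP, 9.5 kcal/mol at PBE0-D3(BJ)/def2-TZVP, 12.0 kcal/mol at ωB97X-D/def2-SVP and 16.1 kcal/mol at ωB97X-D/def2-TZVP.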